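I read the drawing before anything else: `O=[N+]([O-])c1cccc(-[c:11]2[n:4][n:2][cH:6][n:8][n:9]2)c1.C[C:3]#[CH:5]>>C[C:3]1=[CH:5][C@@H:6]2[N:2]=[N:4][C@@:11]1(c1cccc([N+](=O)[O-])c1)[N:9]=[N:8]2`. The six-membered ring on the left holds four nitrogens and two carbons. C11 carries the nitrophenyl group, with the nitro group meta to the bond between the two rings. C6 carries a hydrogen. On the alkyne, C3 carries the methyl group and C5 carries a hydrogen. Two bonds form: C11-C3 and C6-C5. So the methyl end of the alkyne meets the aryl-bearing ring carbon. In the product, C11 and C6 are joined three ways: through N4 and N2, through N9 and N8, and through C3 and C5. C3-C5 is drawn triple on the left and double on the right.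

As drawn, from left to right, this step is a Diels-Alder reaction of an azine with an alkyne.

One saddle point stands between the two sides. How high is it? And what do I mean by high: which kind of energy, counted from where? I fix a convention now. Unless something else is named, barriers are counted from the separated molecules and given in electronic energy, in the gas phase, at ωB97M-V/def2-TZVP//B3LYP-D3(BJ)/def2-SVP. On that footing I write down a barrier that comes to 17.3 kcal/mol in electronic energy above the separated molecules at ωB97M-V/def2-TZVP//B3LYP-D3(BJ)/def2-SVP in the gas phase.

Now I walk through the kinds of energy, one at a time. Zero-point energy is the vibrational energy that a molecule keeps even in its lowest state. With that term included, I get a barrier that comes to 18.3 kcal/mol in electronic energy with zero-point energy above the separated molecules at ωB97M-V/def2-TZVP//B3LYP-D3(BJ)/def2-SVP in the gas phase. Enthalpy is next on my list, and it brings a barrier that comes to 17.5 kcal/mol in enthalpy above the separated molecules at ωB97M-V/def2-TZVP//B3LYP-D3(BJ)/def2-SVP in the gas phase. Then comes free energy, where I note a barrier that comes to 30.5 kcal/mol in free energy (harmonic, 1 atm) above the separated molecules at ωB97M-V/def2-TZVP//B3LYP-D3(BJ)/def2-SVP in the gas phase. I change the treatment of the low modes and note a barrier that comes to 30.8 kcal/mol in free energy (low modes after Grimme, 1 atm) above the separated molecules at ωB97M-V/def2-TZVP//B3LYP-D3(BJ)/def2-SVP in the gas phase. The standard state is the remaining switch. For the harmonic treatment I take a barrier that comes to 28.6 kcal/mol in free energy (harmonic, 1 M) above the separated molecules at ωB97M-V/def2-TZVP//B3LYP-D3(BJ)/def2-SVP in the gas phase. For the treatment of the low modes I take a barrier that comes to 28.9 kcal/mol in free energy (low modes after Grimme, 1 M) above the separated molecules at ωB97M-V/def2-TZVP//B3LYP-D3(BJ)/def2-SVP in the gas phase.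

Now the starting point. The two partners also form a complex, and I can count from there. From that zero I write a barrier that comes to 23.0 kcal/mol in electronic energy above the complex of the two partners at ωB97M-V/def2-TZVP//B3LYP-D3(BJ)/def2-SVP in the gas phase. The free-energy count from the same zero brings a barrier that comes to 26.6 kcal/mol in free energy (harmonic, 1 atm) above the complex of the two partners at ωB97M-V/def2-TZVP//B3LYP-D3(BJ)/def2-SVP in the gas phase.

How far apart do the two zeros lie? Counted from the complex of the two partners the barrier in electronic energy at B3LYP-D3(BJ)/def2-SVP in the gas phase is 7.5 kcal/mol higher than counted from the separated molecules. Keep basis-set superposition in mind: with a double-zeta basis, partners that sit close use each other's basis functions, so the complex and the saddle point both come out a few kcal/mol too low relative to the separated molecules.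

Where does the step lead? The step has a reaction energy of -28.7 kcal/mol in electronic energy between the minima at the two ends of the path at B3LYP-D3(BJ)/def2-SVP in the gas phase. The path has a reaction energy of -31.7 kcal/mol in electronic energy between the minima at the two ends of the path at ωB97M-V/def2-TZVP//B3LYP-D3(BJ)/def2-SVP in the gas phase.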